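`N#CC[C:3](CC#N)=[S+:2][O-:6].CO[C:8]#[C:7]C`

Start with what sits on the atoms that have to react. In the sulfine partner, C3 carries two identical arms, each a methylene end bearing a cyano group. C3 is double-bonded to S2, which has a formal plus charge, and S2 holds O6, which has a formal minus charge. In the alkyne, C8 bears a methoxy group and C7 bears a methyl group. The reaction as drawn is `N#CC[C:3](CC#N)=[S+:2][O-:6].CO[C:8]#[C:7]C>>CO[C:8]1=[C:7](C)[O:6][S:2][C:3]1(CC#N)CC#N`.

As drawn, from left to right, this step is a 1,3-dipolar cycloaddition of a sulfine (a thiocarbonyl oxide) to an alkyne.

Reading the drawing, C3-C8 forms and O6-C7 forms. C3-S2 drops to a single bond, and C7-C8 drops from a triple to a double bond. The product has a ring of five atoms: C3, C8, C7, O6 and S2. Both cyano arms stay on C3, the methoxy group stays on C8, and the methyl group stays on C7.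

A synthetic chemist has a few plain questions here. How high is the climb to the saddle point? How far does that figure move when the method changes? What happens to it when a solvent is brought in? And where does the step end?

One saddle point can carry several barrier figures. Here, energies are given in electronic energy at ωB97M-V/def2-TZVP//B3LYP-D3(BJ)/def2-SVP in the gas phase and a barrier is counted from the separated molecules, unless something else is named. For this saddle point, the calculation gives a barrier of 18.2 kcal/mol in electronic energy above the separated molecules at ωB97M-V/def2-TZVP//B3LYP-D3(BJ)/def2-SVP in the gas phase.

Now keep the structures and change the method. On the geometries optimised at B3LYP-D3(BJ)/def2-SVP, the saddle point's and those of the minima on both sides, the barrier in electronic energy above the separated molecules in the gas phase comes to 7.3 kcal/mol at B3LYP-D3(BJ)/def2-SVP, 19.3 kcal/mol at M06-2X/def2-TZVP, 7.5 kcal/mol at PBE0-D3(BJ)/def2-SVP, 13.4 kcal/mol at ωB97X-D/def2-SVP and 18.2 kcal/mol at ωB97M-V/def2-TZVP.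

Each method can also be set against the one used for the geometries. For the first comparison, with B3LYP-D3(BJ)/def2-SVP as the reference, M06-2X/def2-TZVP//B3LYP-D3(BJ)/def2-SVP gives a barrier, counted from the separated molecules, that is 12.0 kcal/mol higher, in electronic energy in the gas phase. For the second, with B3LYP-D3(BJ)/def2-SVP as the reference, PBE0-D3(BJ)/def2-SVP//B3LYP-D3(BJ)/def2-SVP moves the barrier, counted from the separated molecules, by no more than 0.2 kcal/mol, in electronic energy in the gas phase: the two values count as about the same. For the third, with B3LYP-D3(BJ)/def2-SVP as the reference, ωB97X-D/def2-SVP//B3LYP-D3(BJ)/def2-SVP gives a barrier, counted from the separated molecules, that is 6.1 kcal/mol higher, in electronic energy in the gas phase.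

Two solvents come next, each treated with two continuum models. In the first solvent, the barrier, counted from the separated molecules, rises by 5.4 kcal/mol on the way from the gas phase into a conductor-like polarizable continuum model of acetonitrile, at B3LYP-D3(BJ)/def2-SVP, in electronic energy. With the second model of that solvent, the barrier, counted from the separated molecules, rises by 5.5 kcal/mol on the way from the gas phase into the SMD (solvation model based on density) continuum model of acetonitrile, at B3LYP-D3(BJ)/def2-SVP, in electronic energy. Turning to the other solvent, the barrier, counted from the separated molecules, rises by 2.9 kcal/mol on the way from the gas phase into a conductor-like polarizable continuum model of toluene, at B3LYP-D3(BJ)/def2-SVP, in electronic energy. With its second model, the barrier, counted from the separated molecules, rises by 3.1 kcal/mol on the way from the gas phase into the SMD (solvation model based on density) continuum model of toluene, at B3LYP-D3(BJ)/def2-SVP, in electronic energy.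

That leaves the end of the step, the five-membered ring. The path shows a -56.2 kcal/mol reaction energy in electronic energy between the minima at the two ends of the path at B3LYP-D3(BJ)/def2-SVP in the gas phase. The path shows a -50.0 kcal/mol reaction energy in electronic energy between the minima at the two ends of the path at ωB97M-V/def2-TZVP//B3LYP-D3(BJ)/def2-SVP in the gas phase.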